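Notes on one step, for later use: `C[C@H:5]([O:2][CH:4]=[CH2:1])[C:9]#[C:6]CC#N>>C[CH:5]=[C:9]=[C:6](CC#N)[CH2:1][CH:4]=[O:2]`.

The forecaster reasoned that the six atoms C1, C4, O2, C5, C9 and C6 would close into one cyclic transition structure. It expected no intermediate on the way.

Reading the drawing: O2 links the vinyl carbon C4 to C5, and C5 also carries a methyl group and the alkyne carbon C9. The far alkyne carbon C6 carries the cyanomethyl group. C1-C6 forms and O2-C5 breaks. C1-C4 drops to a single bond, C9-C6 drops from a triple to a double bond, C4-O2 rises to a double bond and C5-C9 rises to a double bond as well, which gives an aldehyde and an allene.

The forecaster judged the new carbonyl to be strong, so the step should release energy and the saddle point should not come late. The forecaster pictured a transition state near the middle of the path. For the height, it expected an ordinary value for an unactivated ether of this type. It reasoned that the methyl group on C5 would ease the loosening of O2-C5 and lower the barrier slightly. It thought the alkyne would keep the barrier a little higher than in an all-alkene analogue. The forecaster expected little effect from the remote cyano group. At the transition state it expected O2-C5 to be stretched and C1-C6 to be still long.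

Now the calculation.

The step drawn here, read from left to right, is a propargyl Claisen-type [3,3]-sigmatropic rearrangement to an allene.

In the computed transition state, the group on the carbon losing its bond to oxygen is pseudo-equatorial: seen along the breaking bond, it lies farther than that carbon's hydrogen from the carbon beyond the oxygen; the pseudo-axial arrangement was not computed, so this barrier is that of the pseudo-equatorial arrangement alone and is not shown to be the reaction's lowest.

For the outline of the reaction, the path runs in one stage.

For the energies that come next, the level is PBE0-D3(BJ)/def2-TZVP//B3LYP-D3(BJ)/def2-SVP in the gas phase and the energies are given in electronic energy, unless something else is named; a barrier is counted from the minimum at the reactant end of the path.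

Now the height of the climb. On the geometries optimised at B3LYP-D3(BJ)/def2-SVP, the saddle point's and those of the minima on both sides, the barrier in electronic energy above the minimum at the reactant end of the path in the gas phase comes to 24.1 kcal/mol at B3LYP-D3(BJ)/def2-SVP, 25.6 kcal/mol at B3LYP/6-31G(d), 30.0 kcal/mol at M06-2X/def2-TZVP, 29.0 kcal/mol at ωB97M-V/def2-TZVP and 24.9 kcal/mol at PBE0-D3(BJ)/def2-TZVP. The blind forecast of 31.0 kcal/mol for the barrier in electronic energy above the minimum at the reactant end of the path at PBE0-D3(BJ)/def2-TZVP//B3LYP-D3(BJ)/def2-SVP in the gas phase was 6.1 kcal/mol too high.

The medium comes next. Going from the gas phase to the SMD (solvation model based on density) continuum model of acetonitrile at B3LYP-D3(BJ)/def2-SVP, in electronic energy, moves the barrier, counted from the reactant at its lowest located minimum, by 0.1 kcal/mol, which counts as about the same. Going from the gas phase to the SMD (solvation model based on density) continuum model of toluene at B3LYP-D3(BJ)/def2-SVP, in electronic energy, moves the barrier, counted from the reactant at its lowest located minimum, by 0.0 kcal/mol, which counts as about the same.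

The whole step to `CC=C=C(CC#N)CC=O` comes with a reaction energy of -24.2 kcal/mol in electronic energy between the minima at the two ends of the path at PBE0-D3(BJ)/def2-TZVP//B3LYP-D3(BJ)/def2-SVP in the gas phase.

Now the saddle point itself. The optimised structure has a single imaginary frequency of 519i cm-1. C1-C6 makes up 46% of the stretching of the two forming and breaking bonds in the imaginary mode, and O2-C5 makes up 54% of the stretching of the two forming and breaking bonds in the imaginary mode.

Take the new carbon-carbon bond. The optimised structures give C1-C6 measuring 2.19 Å at the transition state and C1-C6 measuring 1.52 Å at the product end of the path. The blind forecast of 2.25 Å for C1-C6 at the transition state was 0.06 Å too long, which counts as a hit.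

Then the carbon-oxygen bond that breaks. It goes from O2-C5 measuring 1.43 Å at the reactant end of the path to O2-C5 measuring 1.77 Å at the transition state. The forecast of 1.95 Å for O2-C5 was 0.18 Å too long.

Bond orders and charges are the last thing to read here, and the bond orders are of Wiberg's kind, in the IAO basis and the charges are IAO charges, at B3LYP-D3(BJ)/def2-SVP.

The two bonds of the drawn change show C1-C6 with a bond order of 0.33 at the transition state and O2-C5 with a bond order of 0.53. The vinyl side of the ring has C4-O2 with a bond order of 1.34 and C1-C4 with a bond order of 1.52. The alkyne side has C5-C9 with a bond order of 1.30 and C9-C6 with a bond order of 2.39.

The oxygen atom goes from -0.33 e on O2 at the reactant end of the path to -0.40 e on O2 at the transition state, and the carbon it is leaving goes from 0.10 e on C5 at the reactant end of the path to 0.05 e on C5 at the transition state.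

How far along the path is this structure? C1-C6 stands at 33% of its change in bond order, and O2-C5 stands at 43% of its change in bond order. The two forming and breaking bonds have made 38% of their change in bond order on average. The blind forecast that the transition state would be central does not hold: the saddle point is early.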